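`C[N+:6](=[CH2:9])[N-:4]C(=O)c1ccccc1.[CH:3]#[CH:2]`

In the left-hand molecule of this drawing a benzoyl group sits on N4 and a methyl group on N6, while C9 is a bare methylene end: `C[N+:6](=[CH2:9])[N-:4]C(=O)c1ccccc1.[CH:3]#[CH:2]>>C[N:6]1[CH2:9][CH:3]=[CH:2][N:4]1C(=O)c1ccccc1`. The step drawn here, read from left to right, is a 1,3-dipolar cycloaddition of an azomethine imine to an alkyne.

The first partner, `[CH2:9]=[N+:6](C)[N-:4]C(=O)c1ccccc1`, carries two formal charges on neighbouring nitrogens: plus on N6, which is double-bonded to C9, and minus on N4. The carbonyl carbon of the benzoyl group is bonded straight to N4, and the phenyl ring is attached to that carbonyl carbon. The second partner, `[CH:3]#[CH:2]`, is acetylene, the plainest alkyne, with a triple bond between C3 and C2. Each of these two carbons bears one hydrogen and no other group. The product, `C[N:6]1[CH2:9][CH:3]=[CH:2][N:4]1C(=O)c1ccccc1`, is a single neutral molecule built on a five-membered ring, and both formal charges are gone. Two bonds form: C9-C3 joins the methylene end to one alkyne carbon, and N4-C2 joins the benzoyl-bearing nitrogen to the other. The C9-N6 double bond drops to a single bond. The C3-C2 triple bond drops to a double bond, the one double bond in the new ring.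

Throughout this class two molecules become one; geometries, harmonic frequencies and energies are all computed at B3LYP-D3(BJ)/def2-SVP in the gas phase; each reaction energy is the difference between the separate, relaxed molecules of the two sides: what the product side has, less what the reactant side has; free energies are for ideal gases at 298.15 K, each species at 1 atm. The electronic reaction energy of this step, -63.0 kcal/mol, becomes -47.2 kcal/mol in free energy: the correction amounts to +15.8 kcal/mol. Two molecules end as one, so free motion has turned into vibration: the entropy term alone comes to +12.4 kcal/mol; zero-point energy and thermal enthalpy make up the other +3.4 kcal/mol of the correction. Whatever the class, over 22,021 computed steps in which two molecules become one, the largest with 28 non-hydrogen atoms, the corrections centre on a median of +18.1 kcal/mol, with four in five between +16.1 kcal/mol and +19.7 kcal/mol; for a similar step of a class not counted here: add 18.1 kcal/mol to its electronic reaction energy; margin 2.0 kcal/mol. The margin is too narrow for some kinds of joining, though, whose correction is only about 15 kcal/mol. +18.1 kcal/mol is the median correction of 137 counted steps of this one class; four in five of them lie from +16.6 kcal/mol to +19.4 kcal/mol; the step told here stands under that range. For a further step of the class: add 18.1 kcal/mol to its electronic reaction energy to obtain the one in free energy; margin 1.5 kcal/mol, as far as that range reaches from the median; what the margin covers is the correction's spread, not the error of a reaction energy. On this step, by the count of molecules alone, -63.0 kcal/mol plus 18.1 kcal/mol gives -44.9 kcal/mol, 2.3 kcal/mol from the computed -47.2 kcal/mol: outside the count's margin of 2.0 kcal/mol. With the class known, -63.0 kcal/mol plus 18.1 kcal/mol comes to -44.9 kcal/mol, which leaves 2.3 kcal/mol to the computed -47.2 kcal/mol, outside the class's margin of 1.5 kcal/mol; of the two rules neither lands nearer.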